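Take the alkyne `CC(C)(c1cc(F)cc(F)c1)[C:1]#[CH:4]`. C4 is the open end of the triple bond and carries only its hydrogen. C1, the other end, is joined to a carbon that holds two methyl groups and a phenyl ring with two fluorines on it. The partner is `C[S:6][OH:7]`: S6 carries a methyl group and O7, and O7 carries H7. The product as drawn is `CC(C)(c1cc(F)cc(F)c1)[C:1](=[CH2:4])[S@:6](C)=[O:7]`.

As drawn, from left to right, this step is a syn addition of a sulfenic acid to an alkyne over five centres, giving the vinyl sulfoxide.

Going from left to right, two bonds form, C4-H7 and C1-S6, and O7-H7 breaks. C1 and C4 are joined by a triple bond on the left and by a double bond on the right, and S6-O7 goes from a single to a double bond. So the hydrogen leaves O7 for C4, and the sulfur ends up on C1, next to the carbon with the two methyl groups and the ring.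

Anyone planning this step wants one number for how hard it is. But which number? What kind of energy goes on the page, and where does the count start: with the two molecules apart, or with the pair once they sit together?

For the numbers below, the level is ωB97M-V/def2-TZVP//B3LYP-D3(BJ)/def2-SVP in the gas phase, the energies are given in electronic energy and a barrier is counted from the separated molecules, unless something else is named. The step carries a barrier of 10.3 kcal/mol in electronic energy above the separated molecules at ωB97M-V/def2-TZVP//B3LYP-D3(BJ)/def2-SVP in the gas phase.

Next on the ladder comes a barrier of 9.2 kcal/mol in electronic energy with zero-point energy above the separated molecules at ωB97M-V/def2-TZVP//B3LYP-D3(BJ)/def2-SVP in the gas phase. Enthalpy brings a barrier of 8.4 kcal/mol in enthalpy above the separated molecules at ωB97M-V/def2-TZVP//B3LYP-D3(BJ)/def2-SVP in the gas phase. Then free energy enters, and the calculation reports a barrier of 22.7 kcal/mol in free energy (harmonic, 1 atm) above the separated molecules at ωB97M-V/def2-TZVP//B3LYP-D3(BJ)/def2-SVP in the gas phase. With the low modes handled another way, the figure becomes a barrier of 23.2 kcal/mol in free energy (low modes after Grimme, 1 atm) above the separated molecules at ωB97M-V/def2-TZVP//B3LYP-D3(BJ)/def2-SVP in the gas phase.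

For dissolved molecules, the standard state is the fixed concentration at which each species is taken to stand when a free energy is quoted. On that footing the step shows a barrier of 20.8 kcal/mol in free energy (harmonic, 1 M) above the separated molecules at ωB97M-V/def2-TZVP//B3LYP-D3(BJ)/def2-SVP in the gas phase. The end of this ladder is a barrier of 21.3 kcal/mol in free energy (low modes after Grimme, 1 M) above the separated molecules at ωB97M-V/def2-TZVP//B3LYP-D3(BJ)/def2-SVP in the gas phase.

All of these start from the separated molecules. Yet the two molecules meet as a complex at the reactant end of the path, and that minimum is a starting point of its own. From there, the step has a barrier of 18.1 kcal/mol in electronic energy above the complex of the two partners at ωB97M-V/def2-TZVP//B3LYP-D3(BJ)/def2-SVP in the gas phase. Free energy from the same minimum gives a barrier of 17.5 kcal/mol in free energy (low modes after Grimme, 1 M) above the complex of the two partners at ωB97M-V/def2-TZVP//B3LYP-D3(BJ)/def2-SVP in the gas phase.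

And how far apart do the two zeros lie? Counted from the complex of the two partners the barrier in electronic energy at B3LYP-D3(BJ)/def2-SVP in the gas phase is 10.9 kcal/mol higher than counted from the separated molecules. The depth of the complex is no sharp number here: in a double-zeta basis close partners borrow each other's basis functions, and that lowers both the complex and the transition state by a few kcal/mol against the separated molecules.

Where does the step lead? The drawn product carries the sulfur on C1 and a methylene end at C4. This step has a reaction energy of -22.5 kcal/mol in electronic energy between the minima at the two ends of the path at ωB97M-V/def2-TZVP//B3LYP-D3(BJ)/def2-SVP in the gas phase. The same path shows a reaction energy of -16.1 kcal/mol in electronic energy between the minima at the two ends of the path at B3LYP-D3(BJ)/def2-SVP in the gas phase.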